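`C/[C:8]([CH3:2])=[CH:9]/[CH:1]=[N:4]/c1cccc([N+](=O)[O-])c1`

Note to self on this one. N4 carries the aryl ring, with a nitro group meta to the nitrogen, and is double-bonded to C1. C1 is joined to C9, and C9 is double-bonded to C8. C8 bears two methyl groups, and one of them is C2, which holds H2.

The reaction as drawn: `C/[C:8]([CH3:2])=[CH:9]/[CH:1]=[N:4]/c1cccc([N+](=O)[O-])c1>>C[C:8](=[CH2:2])/[CH:9]=[CH:1]\[NH:4]c1cccc([N+](=O)[O-])c1`.

As drawn, from left to right, this step is a [1,5] sigmatropic shift of hydrogen from a methyl group, cis to the imine carbon and facing the lone pair of nitrogen, to the nitrogen of a 1-azadiene, giving a dienamine.

Reading the drawing, H2-N4 forms and H2-C2 breaks. C2-C8 rises to a double bond and C9-C1 rises to a double bond, while C8-C9 drops to a single bond and C1-N4 drops to a single bond.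

How high should this climb be, going by the structures alone? The forecaster reasoned that nitrogen at the chain end would accept the hydrogen more readily than carbon. It thought the nitroaryl group should reduce the basicity of N4 slightly. It expected a barrier somewhat below that of an all-carbon shift. For the energy of the step, the forecaster expected the change from imine to enamine to be uphill, and it expected the loss of alkene substitution to add a penalty. It reasoned that the extended conjugation of the dienamine with the aryl ring would recover part of that. It concluded that the product should lie above the reactant.

Now the energies: unless something else is named, barriers are counted from the reactant at its lowest located minimum and given in electronic energy, in the gas phase, at ωB97M-V/def2-TZVP//B3LYP-D3(BJ)/def2-SVP. The calculation gives a barrier of 29.5 kcal/mol in electronic energy above the reactant at its lowest located minimum at ωB97M-V/def2-TZVP//B3LYP-D3(BJ)/def2-SVP in the gas phase for this step. The blind forecast of 34.0 kcal/mol for the barrier in electronic energy above the reactant at its lowest located minimum at ωB97M-V/def2-TZVP//B3LYP-D3(BJ)/def2-SVP in the gas phase turned out 4.5 kcal/mol too high.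

Same saddle point, other kinds of energy. Next on the ladder stands a barrier of 26.6 kcal/mol in electronic energy with zero-point energy above the reactant at its lowest located minimum at ωB97M-V/def2-TZVP//B3LYP-D3(BJ)/def2-SVP in the gas phase. Enthalpy comes next, with a barrier of 26.1 kcal/mol in enthalpy above the reactant at its lowest located minimum at ωB97M-V/def2-TZVP//B3LYP-D3(BJ)/def2-SVP in the gas phase. Free energy then shows a barrier of 27.5 kcal/mol in free energy (harmonic, 1 atm) above the reactant at its lowest located minimum at ωB97M-V/def2-TZVP//B3LYP-D3(BJ)/def2-SVP in the gas phase. The treatment of the low modes brings a barrier of 27.3 kcal/mol in free energy (low modes after Grimme, 1 atm) above the reactant at its lowest located minimum at ωB97M-V/def2-TZVP//B3LYP-D3(BJ)/def2-SVP in the gas phase.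

The standard state is the fixed reference concentration to which the free energy of a dissolved species is referred. On the molar state, the harmonic count shows a barrier of 27.5 kcal/mol in free energy (harmonic, 1 M) above the reactant at its lowest located minimum at ωB97M-V/def2-TZVP//B3LYP-D3(BJ)/def2-SVP in the gas phase. The low-mode count there shows a barrier of 27.3 kcal/mol in free energy (low modes after Grimme, 1 M) above the reactant at its lowest located minimum at ωB97M-V/def2-TZVP//B3LYP-D3(BJ)/def2-SVP in the gas phase.

The minimum at the reactant end of the path is a starting point of its own, and from it the step shows a barrier of 29.3 kcal/mol in electronic energy above the minimum at the reactant end of the path at ωB97M-V/def2-TZVP//B3LYP-D3(BJ)/def2-SVP in the gas phase.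

Last, where the step leads. The path has a reaction energy of 2.6 kcal/mol in electronic energy between the minima at the two ends of the path at ωB97M-V/def2-TZVP//B3LYP-D3(BJ)/def2-SVP in the gas phase. The path also shows a reaction energy of 1.6 kcal/mol in electronic energy between the minima at the two ends of the path at B3LYP-D3(BJ)/def2-SVP in the gas phase. The step has a reaction energy of 2.8 kcal/mol in electronic energy between the reactant and the product, each at its lowest located minimum at ωB97M-V/def2-TZVP//B3LYP-D3(BJ)/def2-SVP in the gas phase. The blind forecast of 6.0 kcal/mol for the reaction energy in electronic energy between the reactant and the product, each at its lowest located minimum at ωB97M-V/def2-TZVP//B3LYP-D3(BJ)/def2-SVP in the gas phase turned out 3.2 kcal/mol too high.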